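The question is how high the barrier for joining `O=[C:7]=[CH:2]Cl` and `[O:1]=[CH:6]c1ccc(C(F)(F)F)cc1` into `O=[C:7]1[O:1][C@@H:6](c2ccc(C(F)(F)F)cc2)[C@H:2]1Cl` comes out at each of three levels of theory. In the first molecule, C7 carries its own oxygen and a double bond to C2, and C2 bears the chlorine and one hydrogen. In the second molecule, the aldehyde carbon C6 bears one hydrogen, a double bond to O1 and a benzene ring, and the trifluoromethyl group stands para to that carbon on the ring. C2-C6 forms and C7-O1 forms, while C2-C7 drops to a single bond and C6-O1 drops to a single bond. The product has a ring of four atoms, with the chlorine and the benzene ring on neighbouring ring carbons.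

The saddle point of this step and the minima on both sides were optimised at B3LYP-D3(BJ)/def2-SVP, and each remaining level is a single point on those geometries. Two questions stay open. How high is the barrier at the level of the geometries? And how far do the numbers differ at M06-2X/6-311+G(d,p) and at M06-2X/def2-TZVP, which share one functional and carry different basis sets?

The level is B3LYP-D3(BJ)/def2-SVP in the gas phase and the energies are given in electronic energy, unless something else is named; a barrier is counted from the separated molecules. For the step itself, the calculation arrives at a 12.6 kcal/mol barrier in electronic energy above the separated molecules at B3LYP-D3(BJ)/def2-SVP in the gas phase. The whole reaction carries a -33.3 kcal/mol reaction energy in electronic energy between the separate, relaxed molecules of the two sides at B3LYP-D3(BJ)/def2-SVP in the gas phase.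

A first single point on these geometries yields an 18.8 kcal/mol barrier in electronic energy above the separated molecules at M06-2X/6-311+G(d,p)//B3LYP-D3(BJ)/def2-SVP in the gas phase. For the whole reaction, this single point comes to a -34.3 kcal/mol reaction energy in electronic energy between the separate, relaxed molecules of the two sides at M06-2X/6-311+G(d,p)//B3LYP-D3(BJ)/def2-SVP in the gas phase. Going from B3LYP-D3(BJ)/def2-SVP to M06-2X/6-311+G(d,p)//B3LYP-D3(BJ)/def2-SVP, in electronic energy in the gas phase, raises the barrier, counted from the separated molecules, by 6.1 kcal/mol.

The second single point, with the other basis set, yields a 19.0 kcal/mol barrier in electronic energy above the separated molecules at M06-2X/def2-TZVP//B3LYP-D3(BJ)/def2-SVP in the gas phase. Its figure for the whole reaction is a -32.9 kcal/mol reaction energy in electronic energy between the separate, relaxed molecules of the two sides at M06-2X/def2-TZVP//B3LYP-D3(BJ)/def2-SVP in the gas phase. Going from B3LYP-D3(BJ)/def2-SVP to M06-2X/def2-TZVP//B3LYP-D3(BJ)/def2-SVP, in electronic energy in the gas phase, raises the barrier, counted from the separated molecules, by 6.4 kcal/mol.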